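Look at the reaction as drawn with me: `COC(=O)[N-:4]/[N+:1](C)=[N:5]/C.C1C[CH:6]=[CH:9]O1>>COC(=O)[N:4]1[N:1](C)[N:5](C)[C@H:9]2OCC[C@@H:6]12`. What sits on the reacting atoms of the left-hand molecule? You have a chain of three nitrogens. N4, at one end, carries a methoxycarbonyl group and a formal negative charge. N1, in the middle, carries a methyl group and a formal positive charge, and a single bond joins it to N4. N5, at the other end, carries a methyl group and has a double bond to N1.

And the other molecule? You have `[CH:6]1=[CH:9]OCC1`, a five-membered ring with one oxygen and one carbon-carbon double bond. That double bond joins C6 and C9. C9 is bonded to the ring oxygen, C6 is bonded to a ring methylene group, and each of the two carries one hydrogen.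

Which atoms meet? Read the product, `COC(=O)[N:4]1[C@@H:6]2CCO[C@@H:9]2[N:5](C)[N:1]1C`. N5 is now bonded to C9, and N4 is bonded to C6. So the nitrogen end with the methyl group joins the carbon next to oxygen, and the end with the methoxycarbonyl group joins the carbon next to the methylene group. N1 takes no new bond to carbon. The ring oxygen takes none either, and both ring methylene groups stay as they are.

What must change, then? N5-C9 forms and N4-C6 forms. N5-N1 drops to a single bond, and C9-C6 drops to a single bond. Where have the formal charges gone? The product as drawn carries none. Both methyl groups and the methoxycarbonyl group stay on their nitrogens. What you see at the end is two five-membered rings sharing one carbon-carbon bond: the old ring with its oxygen, and a new ring of three nitrogens and two carbons.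

Each number in a solvent rests on single points at the gas-phase geometries, in electronic energy at B3LYP-D3(BJ)/def2-SVP, and is set against the gas phase; the barrier is counted from the complex of the two partners; up to 0.5 kcal/mol counts as about the same. For the endo transition state of this step, the calculation finds a barrier of 14.7 kcal/mol in the gas phase. With the conductor-like model, acetonitrile raises the barrier by 2.9 kcal/mol; toluene raises it by 1.6 kcal/mol. With SMD, acetonitrile raises the barrier by 3.0 kcal/mol; toluene raises it by 0.9 kcal/mol. Between the conductor-like model and SMD the barrier differs most for toluene: by 0.7 kcal/mol, SMD's being the lower. Charges are IAO charges. The labelled atoms are N4, N1 and N5 of the nitrogen chain and C6 and C9 of the ring as drawn: N5-C9 forms, N4-C6 forms, N5-N1 drops to a single bond and C9-C6 drops to a single bond. At the transition state the labelled atoms bear 0.30 e less charge, signs aside, than at the reactant end of the path. Take 100 steps computed alike whose labelled atoms bear over 0.10 e less charge, signs aside, at the transition state: acetonitrile in the conductor-like model lowers the barrier in 31 of them, leaves it about the same in 35 and raises it in 34; this step is among the 34 with the higher barrier; in SMD acetonitrile raises this step's barrier.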